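Which bonds change in `c1n(c([nH]c(=O)c1C)=O)[C@H]1C=C[C@@H](C[N:4]2CCC(CC2)C(O)=O)O1.[Br:1][CH2:8]C=C>>C=C[CH2:8][N@+:4]1(C[C@@H]2C=C[C@H](n3cc(C)c(=O)[nH]c3=O)O2)CC[C@@H](C(=O)O)CC1.[Br-:1]`, what does the transition state look like, and what is the barrier?

N4-C8 forms and C8-Br1 breaks, and no other bond changes. The drawing shows a halide displacement at carbon by a tertiary amine.

Which groups sit on the reacting atoms? N4 is the nitrogen of a saturated ring and is bonded to three carbon atoms: two ring methylene carbons and one methylene carbon outside the ring. It bears no hydrogen. The saturated ring has six members and holds a carboxylic acid group. The methylene group outside that ring is attached to a five-membered ring with one oxygen and one carbon-carbon double bond, and this ring in turn bears a further ring with two carbonyl groups and a methyl group. C8 is a methylene carbon that carries Br1 and a vinyl group. In the product N4 has four carbon neighbours and a formal positive charge, and Br1 is a bromide anion.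

How far apart are the reacting atoms at the transition state? The allyl bromide has a C8-Br1 distance of 1.96 Å at the path's start. The two changing bonds come out as 1.97 Å for N4-C8 and 2.58 Å for C8-Br1 at the saddle point. Beside these stands N4-C8 measuring 1.52 Å at the path's product end. What angle do the three atoms make? The calculation places N4-C8-Br1 at 162° in the transition structure.

Here Wiberg bond orders and charges were computed with GFN2-xTB. How much bonding do N4-C8 and C8-Br1 have at the saddle point? The computed structure has an N4-C8 bond order of 0.36 in the transition state and a C8-Br1 bond order of 0.44. Which partner gives electrons to the other? In the calculation, the substrate has given up charge at the saddle point, and the allyl bromide has taken up charge at the transition state.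

How high is the climb? For the energy, numbers mean gas-phase free energy (low modes after Grimme, at 298 K and 1 atm), counted from the complex of both partners, except where stated. Both energies and geometries were obtained with a neural network potential, OrbMol v2. The calculation gives this step a 33.9 kcal/mol barrier. The barrier belongs to one initial conformer. The potential approximates ωB97M-V/def2-TZVPD.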